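`CC(C)(C)[C:9]#[CH:4].C[S:6][OH:2]`

What really happens to the bonds when this alkyne takes up this sulfenic acid?

Start with the bonds that have to be made and broken. C9-H2 and C4-S6 have to form and O2-H2 has to break, in the reaction `CC(C)(C)[C:9]#[CH:4].C[S:6][OH:2]>>CC(C)(C)/[CH:9]=[CH:4]/[S@:6](C)=[O:2]`. Take the left side one molecule at a time. In the alkyne `CC(C)(C)[C:9]#[CH:4]`, C9 is the alkyne carbon that bears the tert-butyl group, and C4 is the terminal alkyne carbon with its own hydrogen. In `C[S:6][OH:2]`, S6 carries a methyl group and is bonded to O2, and O2 carries H2. Now read the right side, `CC(C)(C)/[CH:9]=[CH:4]/[S@:6](C)=[O:2]`. H2 has moved from O2 onto C9, S6 now stands on C4, and O2 stays on S6, drawn there with a double bond. C9 and C4 are joined by a triple bond on the left and by a double bond on the right. The tert-butyl group stays on C9 throughout. The step drawn here, read from left to right, is a syn addition of a sulfenic acid to an alkyne over five centres, giving the vinyl sulfoxide.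

Two conventions come next, and then we walk along the path from the reactant end to the product end. Unless something else is named, barriers are counted from the complex of the two partners and given in electronic energy, in the gas phase, at B3LYP-D3(BJ)/def2-SVP. By bond order is meant the Wiberg bond order in the IAO basis, by charge the IAO charge.

Three things stay open: where the transition state lies, how high it stands, and how the bonds keep time with each other. Where does the transition state lie? The transition state lies at 44% of the stretch of the path in which the bonds change. Look there at the atoms H2, C9, O2, C4 and S6. 44% of the way along the stretch of the path in which the bonds change, the electronic energy at B3LYP-D3(BJ)/def2-SVP in the gas phase lies 19.5 kcal/mol above the complex of the two partners; C9-H2 measures 1.44 Å (bond order 0.36), C4-S6 measures 2.36 Å (0.40), O2-H2 measures 1.17 Å (0.51).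

How high is the barrier? The calculation gives a 19.5 kcal/mol barrier in electronic energy above the complex of the two partners at B3LYP-D3(BJ)/def2-SVP in the gas phase. Beside it stands a 22.4 kcal/mol barrier in electronic energy above the complex of the two partners at ωB97M-V/def2-TZVP//B3LYP-D3(BJ)/def2-SVP in the gas phase.

How far have the bonds C9-H2, C4-S6 and O2-H2 come there? At the transition state the three forming and breaking bonds stand, on average, at 40% of their change in bond order; under 40% counts as early and over 60% as late, so it is central; the per cent of the stretch measures something else, the place on the way.

Now take the hydrogen, H2, with its two bonds. Do O2-H2 and C9-H2 change together or one after the other? Along the path O2-H2 and C9-H2 change together. O2-H2 reaches half of its change at 46% of the stretch of the path in which the bonds change, and C9-H2 reaches half of its change at 46% of that stretch. O2-H2 and C9-H2 are about equally far along at the transition state. And where does C4-S6 reach its midpoint? C4-S6 reaches half of its change at 45% of the stretch of the path in which the bonds change. The path has a single stage.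

Then look once again at C9-H2, C4-S6 and O2-H2. 96% of the way along the stretch of the path in which the bonds change, the electronic energy at B3LYP-D3(BJ)/def2-SVP in the gas phase lies 6.8 kcal/mol below the complex of the two partners; C9-H2 measures 1.10 Å (bond order 0.86), C4-S6 measures 1.88 Å (0.83), O2-H2 measures 1.88 Å (0.06). At 96% of that stretch the path is not yet at its end: the energy there lies 9.1 kcal/mol above the minimum at the product end of the path. The whole step has a reaction energy of -15.9 kcal/mol in electronic energy between the minima at the two ends of the path at B3LYP-D3(BJ)/def2-SVP in the gas phase. The def2-SVP basis is too small for the bonds of oxidised sulfur. B3LYP-D3(BJ)/def2-SVP puts this step's reaction energy too high: on the same geometries ωB97M-V/def2-TZVP gives -23.9 kcal/mol.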